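`C[C:2]1=[C:4](c2ccccc2)[C@@H:6]2[O:9][C:8](=O)[C@@:7]1(F)[CH:1]=[CH:5]2>>O=[C:8]=[O:9].C[c:2]1[c:7](F)[cH:1][cH:5][cH:6][c:4]1-c1ccccc1`

`CO[C:4]1=[C:2](C)[C@@:7]2(F)[C:8](=O)[O:9][C@@H:6]1[CH:5]=[CH:1]2>>O=[C:8]=[O:9].CO[c:4]1[cH:6][cH:5][cH:1][c:7](F)[c:2]1C`

The two reactions drawn here belong to one class: read from left to right, each is a retro-Diels-Alder loss of carbon dioxide from the bicyclic adduct of a 2-pyrone and an alkyne.

The one change: the phenyl member carries a phenyl group on C4, and the methoxy member carries a methoxy group there, attached through its oxygen. The rest of the drawing is shared, labels included. Each reactant is a bridged bicycle built on a six-membered carbon ring. Walk round that ring: C7, C2, C4, C6, C5, C1, back to C7. C7 and C6 are the bridgeheads. C7 carries fluorine, C2 a methyl group, C6 a hydrogen. C2-C4 and C1-C5 are drawn as double bonds. The third bridge is the lactone: C8, with its carbonyl oxygen, is bonded to C7, and the ring oxygen O9 joins C8 to C6.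

The reaction is the same in both members: C7-C8 breaks and C6-O9 breaks, and no new bond is drawn between atoms that were apart. C8 and O9 leave with the carbonyl oxygen as carbon dioxide, and O9-C8 rises to a double bond. In the carbon ring, C7-C1, C7-C2, C5-C6 and C6-C4 gain double-bond character, and C1-C5 and C2-C4 end as bonds of a benzene ring. C4 neither gains nor loses a bond partner, but it is bonded directly to C6, which loses O9, so the varied group sits next to a reacting atom. Products: carbon dioxide in both, plus a benzene ring with fluorine on C7, methyl on C2, and on C4 the group of the member in question.

One set of geometries, from the gas phase, serves both media; at 1.0 kcal/mol or less a gap counts as too close to call; the kind of energy and the level stay the same throughout: electronic energy, at B3LYP-D3(BJ)/def2-SVP; a barrier means, for both members, the height above the reactant at its lowest located minimum. In the gas phase, the phenyl member has a barrier of 14.6 kcal/mol and the methoxy member one of 13.7 kcal/mol: 0.9 kcal/mol apart, and so too close to call. The phenyl member comes to a barrier of 13.9 kcal/mol in a conductor-like polarizable continuum model of toluene, the methoxy member to one of 12.7 kcal/mol; the methoxy member's is the lower by 1.2 kcal/mol. With the change of medium the phenyl member's barrier moves by -0.7 kcal/mol and the methoxy member's by -1.0 kcal/mol; the gap, the methoxy member's barrier less the phenyl member's, goes from -0.9 kcal/mol to -1.2 kcal/mol: a move of 0.3 kcal/mol. With 329 pairs of 247 reactions of this class counted, by size, the median move is 0.5 kcal/mol for a barrier and 0.2 kcal/mol for a gap, and eight gaps of ten move by 0.4 kcal/mol or less; the order that is called in the gas phase, in 129 pairs, stands in the conductor-like model of toluene in 115, is turned round in none and is too close to call in 14; this pair is one of those counted. If a further pair of this class is in question, the gap in the conductor-like model of toluene is usually found within 0.4 kcal/mol of the gap in the gas phase; a barrier by itself moves by 0.5 kcal/mol in the median, at least twice as far as a gap (0.2 kcal/mol); the 0.4 kcal/mol comes from the spread of the gaps' moves and says nothing of the error of the continuum model. With 0.3 kcal/mol, the move of this pair's gap lies within the allowance of 0.4 kcal/mol; and an order that cannot be called in the gas phase is called in the conductor-like model of toluene: the lower barrier is the methoxy member's.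

How often such an estimate holds was counted on some computed cases of the class; for further cases it may hold less often.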